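`COC(=O)c1ccc(-[n:2]2[n:6][c:9](C)[o:1][c:8]2=O)cc1>>COC(=O)c1ccc([N-:2][N+:6]#[C:9]C)cc1.O=[C:8]=[O:1]`

`C[Si](C)(C)C[n:2]1[n:6][c:9](C)[o:1][c:8]1=O>>C[Si](C)(C)C[N-:2][N+:6]#[C:9]C.O=[C:8]=[O:1]`

Each of the two reactions drawn here, read from left to right, is a loss of carbon dioxide from a 1,3,4-oxadiazol-2(3H)-one to a nitrile imine.

The two structures differ in a single place, the group on N2: the 4-(methoxycarbonyl)phenyl member carries a benzene ring there, the (trimethylsilyl)methyl member a methylene carbon that bears a trimethylsilyl group. Everything else in the two reactants is identical. Each contains a five-membered ring of two nitrogens, one oxygen and two carbons. Around the ring, N2 is joined to N6, N6 by a double bond to C9, C9 to O1, O1 to C8, and C8 back to N2. C9 carries a methyl group, and C8 carries an exocyclic carbonyl oxygen. In both reactions the same two bonds break, C9-O1 and N2-C8, and no bond forms between atoms that were apart. The ring thereby opens in two places. O1 stays on C8, where C8-O1 rises to a double bond, and C9-N6 rises to a triple bond. The varied group stands directly on N2, an atom that loses a bond, and it stays there through the reaction. In the 4-(methoxycarbonyl)phenyl member the ester sits at the para position of the benzene ring; in the (trimethylsilyl)methyl member the silicon is attached to the methylene carbon on N2. The products are carbon dioxide, made up of C8, O1 and the carbonyl oxygen, and a nitrile imine, an open chain of C9, N6 and N2 with the methyl group on C9, a formal positive charge on N6 and a formal negative charge on N2.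

A barrier means, for both members, the height above the reactant at its lowest located minimum; the geometries come from B3LYP-D3(BJ)/def2-SVP for both levels; the kind of energy and the medium stay the same throughout: electronic energy, in the gas phase; no lower barrier is named where the two lie within 1.0 kcal/mol.

The barriers at B3LYP-D3(BJ)/def2-SVP are 53.5 kcal/mol for the 4-(methoxycarbonyl)phenyl member and 55.0 kcal/mol for the (trimethylsilyl)methyl member: the 4-(methoxycarbonyl)phenyl member has the lower barrier, by 1.5 kcal/mol.

The 4-(methoxycarbonyl)phenyl member comes to a barrier of 59.2 kcal/mol at ωB97M-V/def2-TZVP, the (trimethylsilyl)methyl member to one of 60.7 kcal/mol; the gap is 1.5 kcal/mol, and the lower barrier is the 4-(methoxycarbonyl)phenyl member's.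

From B3LYP-D3(BJ)/def2-SVP to ωB97M-V/def2-TZVP the 4-(methoxycarbonyl)phenyl member's barrier moves by +5.7 kcal/mol and the (trimethylsilyl)methyl member's by +5.7 kcal/mol; the gap, the (trimethylsilyl)methyl member's barrier less the 4-(methoxycarbonyl)phenyl member's, stays at +1.5 kcal/mol: unchanged to the tenth.

Taking the counted pairs of the class together, 86 pairs of 41 reactions, the sizes of the moves have these medians: 5.6 kcal/mol for a barrier, 0.1 kcal/mol for a gap; for eight of ten gaps the move is 0.8 kcal/mol or less; among the 29 pairs with a called gap at B3LYP-D3(BJ)/def2-SVP the order is the same at ωB97M-V/def2-TZVP for 28, the other way round for none and too close to call for 1; this pair is among those counted.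

If a further pair of this class is in question, carry the gap over from B3LYP-D3(BJ)/def2-SVP to ωB97M-V/def2-TZVP unchanged and allow 0.8 kcal/mol, which covers eight cases of ten; against a gap's 0.1 kcal/mol, a barrier's own median move is 5.6 kcal/mol: twice as much or more; these numbers are on the change of level alone, not on how true either level is.

For this pair the gap's move is 0.0 kcal/mol: within the 0.8 kcal/mol that covers eight cases of ten; the pair's order holds: the 4-(methoxycarbonyl)phenyl member has the lower barrier at B3LYP-D3(BJ)/def2-SVP and at ωB97M-V/def2-TZVP.

How often such an estimate holds was counted on some computed cases of the class; for further cases it may hold less often.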